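What does it cost an aryl radical to bond to its own allyl group? Look at the reaction as drawn: `O(c1[c:4]cc(C(N2CCOCC2)=O)cc1C(C)C)C[CH:6]=[CH2:1]>>C(C)(C)c1c2OC[CH:6][CH2:1][c:4]2cc(C(N2CCOCC2)=O)c1`. What happens here is a closure of a six-membered ring by an aryl radical at an allyl group.

What can you read off the drawing? C4 is the ring carbon with the open valence. Its neighbour in the ring carries the oxygen, and that oxygen carries a methylene group joined to C6, with C1 as the terminal methylene. Which bonds change? C1-C4 forms, and C1-C6 falls to a single bond. In the product you find the unpaired electron on C6, inside the new ring. What else sits nearby? The isopropyl group stands on the next ring carbon beyond the one bearing oxygen, and the amide group stands two ring bonds from C4.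

Take the double bond in the reactant: you have C1-C6 at 1.32 Å at the reactant end of the path. Now the saddle point: how far apart are the two carbons that bond, and what has become of the double bond? The calculation places them at a C1-C4 distance of 2.32 Å in the transition structure, with a C1-C6 distance of 1.34 Å at the saddle. And the product? The computed structure has C1-C4 at 1.51 Å at the path's product end and a C1-C6 distance of 1.48 Å at the product end.

Back to the question you began with. Now for the energies: the scale is gas-phase electronic energy, from the reactant-side minimum. OrbMol v2 (a neural network potential) produced geometries and energies. So what does the closure cost? The computation shows an 8.2 kcal/mol barrier. And the balance of the whole step? It comes out with a reaction energy of -38.3 kcal/mol, from the first minimum to the last. The barrier rests on a single starting conformer. The potential was fitted to ωB97M-V with def2-TZVPD.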